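What happens, bond by bond, when this azimine meets this alkyne?

Good question, and we can take it slowly. Two bonds have to be made in `CC(=O)[N-:6]/[N+:7](C)=[N:2]/C.c1cncc([C:9]#[CH:4])c1>>CC(=O)[N:6]1[N:7](C)[N:2](C)[C:9](c2cccnc2)=[CH:4]1`: N2-C9 and N6-C4. No bond has to be broken outright, but N2-N7 drops to a single bond and C9-C4 goes from a triple to a double bond.

Let us read the two molecules as drawn. In `C/[N:2]=[N+:7](\C)[N-:6]C(C)=O` there is a chain of three nitrogens. N6 carries the acetyl group and a formal negative charge, N7 in the middle carries a methyl group and a formal positive charge, and N2 at the other end carries a methyl group and is double-bonded to N7. In `[CH:4]#[C:9]c1cccnc1`, C4 is the terminal alkyne carbon with its hydrogen, and C9 is the carbon attached to the pyridine ring. N2 ends up joined to C9, and N6 ends up joined to C4. The product `CC(=O)[N:6]1[CH:4]=[C:9](c2cccnc2)[N:2](C)[N:7]1C` contains a five-membered ring. Going round that ring from N6, one meets N7, N2, C9 and C4, and the charges drawn on N6 and N7 are gone. The pyridine ring stays on C9, the acetyl group stays on N6, and each methyl group stays on its nitrogen.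

As drawn, from left to right, this step is a 1,3-dipolar cycloaddition of an azimine to an alkyne.

Two conventions for the walk along the path: energies are given in electronic energy at B3LYP-D3(BJ)/def2-SVP in the gas phase, unless something else is named, and a barrier is counted from the complex of the two partners, and by bond order is meant the Wiberg bond order in the IAO basis.

Fix your eye on the atom pairs N2 with C9 and N6 with C4. 3% into the stretch of the path in which the bonds change, the electronic energy at B3LYP-D3(BJ)/def2-SVP in the gas phase stands at 9.5 kcal/mol above the complex of the two partners; N2-C9 is 2.69 Å long (bond order 0.05), N6-C4 is 2.55 Å long (0.07).

Where does the transition state lie? The transition state lies at 40% of the stretch of the path in which the bonds change. And how far have the bond changes come there? Judged by how far the bond changes have come, the transition state is early. How high is that transition state? The calculation places the climb at a barrier in electronic energy above the complex of the two partners at B3LYP-D3(BJ)/def2-SVP in the gas phase that comes to 16.6 kcal/mol. Beside it stands a barrier in electronic energy above the complex of the two partners at ωB97M-V/def2-TZVP//B3LYP-D3(BJ)/def2-SVP in the gas phase that comes to 19.6 kcal/mol.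

Does this path run in one stage or in several? The path runs in one stage. Do N2-C9 and N6-C4 change together, or one after the other? N2-C9 reaches half of its change at 61% of the stretch of the path in which the bonds change, and N6-C4 reaches half of its change at 49% of that stretch.

Now look again at the lengths of N2-C9 and N6-C4, and at their bond orders. 50% into the stretch of the path in which the bonds change, the electronic energy at B3LYP-D3(BJ)/def2-SVP in the gas phase stands at 15.0 kcal/mol above the complex of the two partners; N2-C9 is 2.15 Å long (bond order 0.40), N6-C4 is 1.90 Å long (0.54).

At 50% of that stretch the path is not yet at its end: the energy there lies 59.4 kcal/mol above the minimum at the product end of the path. The step has a reaction energy of -44.4 kcal/mol in electronic energy between the minima at the two ends of the path at B3LYP-D3(BJ)/def2-SVP in the gas phase.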